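How high is the barrier when this amide turns about its central bond? The molecule is `c1(NS(CCC)(=O)=O)cc([c:4]([c:7](F)c1)[C:1](=[O:5])[NH:2][c:3]1[s:6]c(c(c1C#N)C)C(OCC)=O)F`. The step is a rotation about the bond from carbon to nitrogen in an N-aryl amide. The moving part is C1-N2, which joins the carbonyl carbon C1, bearing O5 and the difluorophenyl ring through C4, to N2, bearing H2 and the thiophene ring through C3. The origin of the geometries and energies is a neural network potential named OrbMol v2.

A blind forecast came first, made from a note on the starting form, the drawing and the kind of step, with no number in hand. The forecaster read the start as the strained cis-type amide, with the thienyl ring facing the difluorophenyl ring, and the end as the ordinary form. The step was judged downhill, for crowding between the rings was relieved and the end form gained from a contact between S6 and O5 and a weak attraction between H2 and an ortho fluorine. The forecaster reasoned that the thiophene, made electron-poor by the nitrile and ester, already drew on the nitrogen lone pair, which weakened the amide resonance and cheapened the twist. The electron-poor benzoyl carbon pulled the other way, but only weakly, as the twisted ring conjugated poorly with the carbonyl. Since the start lay above the stable form, the forward climb was placed well below the full cost of turning. At the saddle, C1-N2 was pictured stretching as the lone pair left the carbonyl, with donation into the thiophene keeping the nitrogen fairly flat.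

H2 and C3 trade places: H2 is on the side of O5 at the outset, C3 at the finish. The dihedral angle O5-C1-N2-H2 runs from about 0° at the outset to 65° at the top and to about 180° at the finish, and the torsion O5-C1-N2-C3 reads -73° at the top, against about -175° at the outset and about 0° at the finish. At the top both groups on N2 lean toward O5, one on each face of the carbonyl plane. Values are gas-phase electronic energy, measured from the first minimum. The computation returns a climb of 15.8 kcal/mol to the saddle point. A single starting conformer lies behind the barrier. For the barrier the guess stood at 12.5 kcal/mol, 3.3 kcal/mol too low. The end lies 2.5 kcal/mol below the start, which leaves a return barrier of 18.3 kcal/mol. The guess for end minus start, -6.0 kcal/mol, was 3.5 kcal/mol too low. Only one of the two paths over the top was computed. At the top C1-N2 reads 1.45 Å; it is 1.38 Å at the outset and 1.37 Å at the finish. The forecast of 1.43 Å for the axis at the saddle point turned out 0.02 Å too short. The angle sum at N2 goes from 360° at the outset to about 345° at the top and to 360° at the finish. C1-O5 moves from 1.20 Å at the outset to 1.20 Å at the top and to 1.21 Å at the finish. The twist about N2-C3 (zero when flat) goes from about 0° at the outset to about 25° at the top and to about 0° at the finish. The group joined through C4-C1 turns as well, and the departure from flat about C4-C1 reads about 25° at the top, against about 80° at the outset and about 40° at the finish. OrbMol v2 was trained to match ωB97M-V in def2-TZVPD.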